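`c1coc([C:7](/[CH:6]=[CH:4]\[CH:3]=[CH2:5])=[C:1]=[O:8])n1`

C7 is the atom where the groups meet: it is doubly bonded to the ketene carbon C1, which carries O8, and it bears both a ring and a carbon chain. The ring has five members, among them one oxygen and one nitrogen, and its carbon between these two heteroatoms is the point of attachment. The chain runs from C6 through C4 and C3 to C5, with double bonds at C6-C4 and C3-C5, and C5 is a methylene end. The reaction as drawn is `c1coc([C:7](/[CH:6]=[CH:4]\[CH:3]=[CH2:5])=[C:1]=[O:8])n1>>c1coc([C:7]2=[CH:6][CH:4]=[CH:3][CH2:5][C:1]2=[O:8])n1`. As drawn, from left to right, this step is a six-electron ring closure of a dienylketene to a cyclohexa-2,4-dienone. C1-C5 forms between the ketene carbon and the methylene end. C1-C7, C6-C4 and C3-C5 each drop to a single bond, while C7-C6 and C4-C3 each rise to a double bond. The drawn product has a ring of six carbon atoms with a carbonyl group, and the five-membered ring stands on it as a substituent.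

How high is the saddle point on the way to this ring? And what becomes of that number as the bare electronic energy gives way to the other kinds of energy? What follows is electronic energy at ωB97M-V/def2-TZVP on geometries from B3LYP-D3(BJ)/def2-SVP in the gas phase wherever nothing else is named, with each barrier counted from the reactant at its lowest located minimum. On that footing, the ring closure has a barrier of 11.5 kcal/mol in electronic energy above the reactant at its lowest located minimum at ωB97M-V/def2-TZVP//B3LYP-D3(BJ)/def2-SVP in the gas phase. Zero-point vibrations enter next, and the step then shows a barrier of 11.2 kcal/mol in electronic energy with zero-point energy above the reactant at its lowest located minimum at ωB97M-V/def2-TZVP//B3LYP-D3(BJ)/def2-SVP in the gas phase. Going from electronic energy to electronic energy with zero-point energy at B3LYP-D3(BJ)/def2-SVP in the gas phase moves the barrier, counted from the reactant at its lowest located minimum, by 0.2 kcal/mol, which counts as about the same. Thermal terms lead to enthalpy, where the calculation finds a barrier of 10.5 kcal/mol in enthalpy above the reactant at its lowest located minimum at ωB97M-V/def2-TZVP//B3LYP-D3(BJ)/def2-SVP in the gas phase. Free energy comes after that, with a barrier of 13.0 kcal/mol in free energy (harmonic, 1 atm) above the reactant at its lowest located minimum at ωB97M-V/def2-TZVP//B3LYP-D3(BJ)/def2-SVP in the gas phase. Going from electronic energy to free energy (harmonic, 1 atm) at B3LYP-D3(BJ)/def2-SVP in the gas phase raises the barrier, counted from the reactant at its lowest located minimum, by 1.5 kcal/mol. The treatment of low modes is another choice, and it brings a barrier of 12.4 kcal/mol in free energy (low modes after Grimme, 1 atm) above the reactant at its lowest located minimum at ωB97M-V/def2-TZVP//B3LYP-D3(BJ)/def2-SVP in the gas phase. Going from electronic energy to free energy (low modes after Grimme, 1 atm) at B3LYP-D3(BJ)/def2-SVP in the gas phase moves the barrier, counted from the reactant at its lowest located minimum, by 1.0 kcal/mol, which counts as about the same. The final choice is the standard state. The standard state of a free energy for dissolved species is the reference concentration, unit molarity, at which every species is taken to be present. Referred to that state, the ring closure has a barrier of 13.0 kcal/mol in free energy (harmonic, 1 M) above the reactant at its lowest located minimum at ωB97M-V/def2-TZVP//B3LYP-D3(BJ)/def2-SVP in the gas phase. With the low modes treated as before, the step has a barrier of 12.4 kcal/mol in free energy (low modes after Grimme, 1 M) above the reactant at its lowest located minimum at ωB97M-V/def2-TZVP//B3LYP-D3(BJ)/def2-SVP in the gas phase.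

The step has a reaction energy in electronic energy between the minima at the two ends of the path at ωB97M-V/def2-TZVP//B3LYP-D3(BJ)/def2-SVP in the gas phase that comes to -29.0 kcal/mol. The geometry method gives a reaction energy in electronic energy between the minima at the two ends of the path at B3LYP-D3(BJ)/def2-SVP in the gas phase that comes to -30.2 kcal/mol.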